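`O=c1o[cH:9][c:7](-c2ccccc2)[cH:8][cH:1]1.Br[C:4]#[CH:3]`

Notes for later, on the pyrone and the alkyne. Reading the drawing first: in the ring, C9 sits next to the ring oxygen, C1 sits next to the carbonyl carbon, the phenyl group stands on C7, and C8 carries a hydrogen. On the alkyne, the bromine stands on C4 and C3 carries a hydrogen. The reaction as drawn: `O=c1o[cH:9][c:7](-c2ccccc2)[cH:8][cH:1]1.Br[C:4]#[CH:3]>>O=C1O[C@@H:9]2[C:7](c3ccccc3)=[CH:8][C@H:1]1[C:4](Br)=[CH:3]2`. As drawn, from left to right, this step is a Diels-Alder reaction of a 2-pyrone with an alkyne. Two bonds form, C1-C4 and C9-C3. C8-C7 rises to a double bond. On the right of the drawing C4 and C3 share a double bond, with the bromine on C4.

The forecaster reasoned that with no bond breaking the whole path should run in one stage. The forecaster mistook C9 for the electron-rich end of the ring's four-carbon diene and C1 for the electron-poor end; in fact the ring oxygen and the carbonyl polarize the diene the other way round. It expected C9-C3 to run ahead of C1-C4, with the bromine-bearing C4 closing onto C1 later. The forecaster thought the ring would have to give up part of its delocalization. It judged that the alkyne should be a poor partner and that bromine should activate it only mildly. It expected the phenyl group on C7 to give no direct activation. It concluded that these costs should decide the barrier. It expected a central transition state, since the forming bonds should still be long while the ring would have only partly lost its planarity.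

Before any energies, the convention: barriers are counted from the complex of the two partners; unless something else is named they are given in electronic energy, in the gas phase, at B3LYP-D3(BJ)/def2-SVP. For the forming bonds, by bond order is meant the Wiberg bond order in the IAO basis.

On the climb, watch C1-C4 and C9-C3: 26% into the stretch of the path in which the bonds change, the electronic energy at B3LYP-D3(BJ)/def2-SVP in the gas phase stands at 23.1 kcal/mol above the complex of the two partners; C1-C4 is 2.50 Å long (bond order 0.16), C9-C3 is 2.27 Å long (0.24).

Where does the transition state lie? The transition state lies at 35% of the stretch of the path in which the bonds change. The blind forecast that the transition state would be central does not hold: the two forming bonds have made 30% of their change in bond order at the transition state, on average: by that measure (under 40% early, over 60% late) it is early; where it lies on the way, in per cent of the stretch, is another measure.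

Now the height of the saddle point. It carries a barrier of 27.8 kcal/mol in electronic energy above the complex of the two partners at ωB97M-V/def2-TZVP//B3LYP-D3(BJ)/def2-SVP in the gas phase. Beside that stands the path's own figure, a barrier of 24.3 kcal/mol in electronic energy above the complex of the two partners at B3LYP-D3(BJ)/def2-SVP in the gas phase. The blind forecast of 27.0 kcal/mol for the barrier in electronic energy above the complex of the two partners at B3LYP-D3(BJ)/def2-SVP in the gas phase was 2.7 kcal/mol too high.

At what point in the stretch does each forming bond reach its midpoint? C1-C4 is half changed at 55% of the stretch of the path in which the bonds change, and C9-C3 is half changed at 44% of that stretch. The blind forecast that C9-C3 would change before C1-C4 along the path has the numbers leaning for it: they put C9-C3 ahead, though not by enough on every measure for a firm call. As for the form of the path, the forecast that the path would run in one stage holds: along the path the bonds change in one stage.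

Then C1-C4 and C9-C3 once more: 97% into the stretch of the path in which the bonds change, the electronic energy at B3LYP-D3(BJ)/def2-SVP in the gas phase stands at 26.6 kcal/mol below the complex of the two partners; C1-C4 is 1.67 Å long (bond order 0.90), C9-C3 is 1.57 Å long (0.95). The point at 97% of that stretch is not the path's end: its energy stands 11.8 kcal/mol above the minimum at the product end of the path. The calculation gives a -38.4 kcal/mol reaction energy in electronic energy between the minima at the two ends of the path at B3LYP-D3(BJ)/def2-SVP in the gas phase.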